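In the azide `COC(=O)[N:4]=[N+:5]=[N-:1]` the ester group sits on N4, the nitrogen at the inner end, while N5 in the middle and N1 at the far end carry no substituent. In the alkyne `[CH:6]#[C:9]CC(C)C` an isobutyl group sits on C9 and a hydrogen on C6.

What do these two molecules make? The whole change reads `COC(=O)[N:4]=[N+:5]=[N-:1].CC(C)C[C:9]#[CH:6]>>COC(=O)[n:4]1[n:5][n:1][c:9](CC(C)C)[cH:6]1`. The new bonds are N4-C6 and N1-C9, and the product is a ring of five atoms with the ester group on one of its nitrogens. As drawn, from left to right, this step is a 1,3-dipolar cycloaddition of an azide to an alkyne.

What could the structures alone suggest about the energies? The forecaster reasoned that the ester group would lower the empty orbital of the azide. It reasoned that this azide should then react somewhat faster than a simple alkyl azide. The forecaster concluded that the barrier should lie somewhat below that of the simple alkyl azide. The forecaster thought that two pi bonds and a high-energy dipole would be traded for two new bonds and a closed ring. It concluded that the reaction should release a great deal of energy.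

How high is the barrier, then? Here the level is ωB97M-V/def2-TZVP//B3LYP-D3(BJ)/def2-SVP in the gas phase, energies are told in electronic energy and a barrier is measured from the separated molecules, save where something else is named. The calculation gives a barrier of 20.9 kcal/mol above the separated molecules, in electronic energy at ωB97M-V/def2-TZVP//B3LYP-D3(BJ)/def2-SVP in the gas phase. The blind forecast of 23.0 kcal/mol for the barrier in electronic energy above the separated molecules at ωB97M-V/def2-TZVP//B3LYP-D3(BJ)/def2-SVP in the gas phase lies 2.1 kcal/mol over the calculated value.

Does that number stay put when the kind of energy changes? Zero-point motion comes in at the next stage, with a barrier of 21.4 kcal/mol above the separated molecules, in electronic energy with zero-point energy at ωB97M-V/def2-TZVP//B3LYP-D3(BJ)/def2-SVP in the gas phase. The enthalpy of activation is the difference in enthalpy between the saddle point and the separated molecules. For this step the saddle point stands at a barrier of 21.2 kcal/mol above the separated molecules, in enthalpy at ωB97M-V/def2-TZVP//B3LYP-D3(BJ)/def2-SVP in the gas phase.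

Free energy comes next, and here the step needs a barrier of 32.7 kcal/mol above the separated molecules, in free energy (harmonic, 1 atm) at ωB97M-V/def2-TZVP//B3LYP-D3(BJ)/def2-SVP in the gas phase. The treatment of the low modes brings a barrier of 34.3 kcal/mol above the separated molecules, in free energy (low modes after Grimme, 1 atm) at ωB97M-V/def2-TZVP//B3LYP-D3(BJ)/def2-SVP in the gas phase. A change of standard state gives a barrier of 30.8 kcal/mol above the separated molecules, in free energy (harmonic, 1 M) at ωB97M-V/def2-TZVP//B3LYP-D3(BJ)/def2-SVP in the gas phase. That standard state, with the low modes treated, gives a barrier of 32.4 kcal/mol above the separated molecules, in free energy (low modes after Grimme, 1 M) at ωB97M-V/def2-TZVP//B3LYP-D3(BJ)/def2-SVP in the gas phase.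

What happens when the structures stay and the method changes? Keeping the structures of the saddle point and of the minima on both sides as B3LYP-D3(BJ)/def2-SVP gave them, the barrier in electronic energy above the separated molecules in the gas phase is 14.2 kcal/mol at B3LYP-D3(BJ)/def2-SVP, 18.0 kcal/mol at B3LYP-D3(BJ)/def2-TZVP, 18.9 kcal/mol at M06-2X/6-31G(d), 14.3 kcal/mol at PBE0-D3(BJ)/def2-SVP and 20.9 kcal/mol at ωB97M-V/def2-TZVP. Three of these values can be set against the level of the geometry. For the step to the triple-zeta basis, in electronic energy in the gas phase, the change from B3LYP-D3(BJ)/def2-SVP to B3LYP-D3(BJ)/def2-TZVP//B3LYP-D3(BJ)/def2-SVP raises the barrier, counted from the separated molecules, by 3.8 kcal/mol. For the first of the other two functionals, in electronic energy in the gas phase, the change from B3LYP-D3(BJ)/def2-SVP to M06-2X/6-31G(d)//B3LYP-D3(BJ)/def2-SVP raises the barrier, counted from the separated molecules, by 4.7 kcal/mol. For the second, in electronic energy in the gas phase, the change from B3LYP-D3(BJ)/def2-SVP to PBE0-D3(BJ)/def2-SVP//B3LYP-D3(BJ)/def2-SVP moves the barrier, counted from the separated molecules, by 0.1 kcal/mol: the two values count as about the same.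

What does a surrounding continuum do? Going from the gas phase to a conductor-like polarizable continuum model of acetonitrile at B3LYP-D3(BJ)/def2-SVP, in electronic energy, raises the barrier, counted from the separated molecules, by 2.1 kcal/mol. With the second model of that solvent, going from the gas phase to the SMD (solvation model based on density) continuum model of acetonitrile at B3LYP-D3(BJ)/def2-SVP, in electronic energy, moves the barrier, counted from the separated molecules, by 1.0 kcal/mol: the two values count as about the same. Turning to the other solvent, going from the gas phase to a conductor-like polarizable continuum model of toluene at B3LYP-D3(BJ)/def2-SVP, in electronic energy, raises the barrier, counted from the separated molecules, by 1.2 kcal/mol. With its second model, going from the gas phase to the SMD (solvation model based on density) continuum model of toluene at B3LYP-D3(BJ)/def2-SVP, in electronic energy, moves the barrier, counted from the separated molecules, by 0.2 kcal/mol: the two values count as about the same.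

Where does the step lead? The path ends with a reaction energy of -59.3 kcal/mol between the minima at the two ends of the path, in electronic energy at ωB97M-V/def2-TZVP//B3LYP-D3(BJ)/def2-SVP in the gas phase. The geometry's level shows a reaction energy of -58.5 kcal/mol between the minima at the two ends of the path, in electronic energy at B3LYP-D3(BJ)/def2-SVP in the gas phase. The step has a reaction energy of -67.3 kcal/mol between the separate, relaxed molecules of the two sides, in electronic energy at ωB97M-V/def2-TZVP//B3LYP-D3(BJ)/def2-SVP in the gas phase. The blind forecast of -60.0 kcal/mol for the reaction energy in electronic energy between the separate, relaxed molecules of the two sides at ωB97M-V/def2-TZVP//B3LYP-D3(BJ)/def2-SVP in the gas phase lies 7.3 kcal/mol over the calculated value.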